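`CC(=O)OC[C:4](=O)[O:5]/[CH:7]=[N:2]/C>>CC(=O)OC[C:4](=O)[N:2](C)[CH:7]=[O:5]`

`C/[N:2]=[CH:7]/[O:5][CH:4]=O>>C[N:2]([CH:7]=[O:5])[CH:4]=O`

Each of the two reactions drawn here, read from left to right, is a Mumm rearrangement.

Both reactions share one reacting core: N2 carries a methyl group and is joined by a double bond to C7, C7 carries a hydrogen atom, and O5 links C7 to the carbonyl carbon C4. Each reactant is thus an imidate whose oxygen O5 bears an acyl group. In the acetoxymethyl member and the hydrogen member alike, N2-C4 forms and O5-C4 breaks, while C7-O5 rises to a double bond and C7-N2 drops to a single bond. C4 keeps its own carbonyl oxygen. The one group that is changed sits directly on C4, the atom that gains a bond to N2 and loses its bond to O5. In the acetoxymethyl member, C4 carries a methylene carbon whose oxygen bears an acetyl group; in the hydrogen member, C4 carries a hydrogen atom. Each product is an imide, with N2 bonded to its methyl group and to the two carbonyl carbons C4 and C7. The acetoxymethyl member gives an imide with a formyl group and an acetoxyacetyl group on N2, and the hydrogen member gives one with two formyl groups on N2.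

Gaps of 1.0 kcal/mol or less are left uncalled; every barrier below is an electronic energy at B3LYP-D3(BJ)/def2-SVP; for either member a barrier is the height above the reactant at its lowest located minimum; both media use one set of geometries, optimised in the gas phase. In the gas phase, the acetoxymethyl member has a barrier of 22.1 kcal/mol and the hydrogen member one of 22.8 kcal/mol, a gap of 0.7 kcal/mol: too close to call. The barriers in a conductor-like polarizable continuum model of acetonitrile are 22.1 kcal/mol for the acetoxymethyl member and 21.0 kcal/mol for the hydrogen member, a gap of 1.1 kcal/mol with the hydrogen member as the lower. With the change of medium the acetoxymethyl member's barrier moves by 0.0 kcal/mol and the hydrogen member's by -1.8 kcal/mol; with its sign, as the hydrogen member's barrier less the acetoxymethyl member's, the gap reads +0.7 kcal/mol and then -1.1 kcal/mol: a move of 1.8 kcal/mol. Over 136 counted pairs, made of 109 reactions of this class, the sizes of the moves have these medians: 0.7 kcal/mol for a barrier, 0.5 kcal/mol for a gap; for eight of ten gaps the move is 1.0 kcal/mol or less; where the gap is called in the gas phase, in 70 pairs, the order holds in the conductor-like model of acetonitrile in 51, turns in none and is too close to call in 19; the count takes in this pair too. For a further pair of this class, the estimate of the gap in the conductor-like model of acetonitrile is the gap in the gas phase, to within 1.0 kcal/mol in eight cases of ten; against a gap's 0.5 kcal/mol, a barrier's own median move is 0.7 kcal/mol: more, but not twice as much; the 1.0 kcal/mol comes from the spread of the gaps' moves and says nothing of the error of the continuum model. With 1.8 kcal/mol, the move of this pair's gap lies beyond the allowance of 1.0 kcal/mol; and an order that cannot be called in the gas phase is called in the conductor-like model of acetonitrile: the lower barrier is the hydrogen member's.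

How often such an estimate holds was counted on some computed cases of the class; for further cases it may hold less often.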